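The bonds to make and break, by label, in `C[C:1]#[N+:3][CH2-:7].C[C:8]#[C:2]c1cccnc1>>C[C:1]1=[N:3][CH2:7][C:2](c2cccnc2)=[C:8]1C`: C1-C8 and C7-C2 are made, and no bond is drawn as breaking. As drawn, from left to right, this step is a 1,3-dipolar cycloaddition of a nitrile ylide to an alkyne. The left side holds two molecules. The ylide is a chain of four heavy atoms: a methyl group on C1, C1 triple-bonded to N3, and N3 singly bonded to C7, a methylene end with two hydrogens. N3 carries the formal positive charge and C7 the formal negative one. The alkyne has C8 triple-bonded to C2, with a methyl group on C8 and a pyridine ring on C2; that ring is joined through a carbon that is not next to its nitrogen. The right side is one neutral molecule built on a five-membered ring of one nitrogen and four carbons. In it, C1 is double-bonded to N3 and carries a methyl group, C7 is a methylene between N3 and C2, and C8-C2 is a double bond, with the methyl group on C8 and the pyridine ring on C2. By reaction energy is meant the difference between the separate, relaxed molecules of the two sides; one set of geometries, optimised at B3LYP-D3(BJ)/def2-SVP, serves both levels; the comparison is of electronic energies in the gas phase. For this step the calculation gives a reaction energy of -90.7 kcal/mol at B3LYP-D3(BJ)/def2-SVP and of -95.1 kcal/mol at ωB97M-V/def2-TZVP, a shift of -4.4 kcal/mol. Within the class, over 296 counted steps, the shift has a median of -2.9 kcal/mol, eight of ten from -4.5 kcal/mol to -2.2 kcal/mol; this step, one of those counted, lies inside that span. As to a further step of the class, the class's rule gives that step's reaction energy at ωB97M-V/def2-TZVP as the one at B3LYP-D3(BJ)/def2-SVP less 2.9 kcal/mol, with a margin of 1.6 kcal/mol, as far as that span reaches from the median; such a margin covers the move from one level to the other and says nothing of the error left at the second. Applied to this step, the rule turns -90.7 kcal/mol into -93.6 kcal/mol (less 2.9 kcal/mol), where ωB97M-V/def2-TZVP gives -95.1 kcal/mol, 1.5 kcal/mol away, inside the margin.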